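On the left of `C[C:4]1(NO)[C:3](=O)[CH:9]1[NH2:1]>>C/[C:4](NO)=[CH:9]\[C:3](=O)[NH2:1]`, C4 carries a methyl group and a hydroxyamino group, C3 carries the carbonyl oxygen, and C9 carries one hydrogen and the amino nitrogen N1. These three carbons are bonded to one another in a ring of three atoms, a cyclopropanone. A carbon-nitrogen bond forms, a carbon-carbon bond breaks, a carbon-nitrogen bond breaks and a carbon-carbon single bond becomes a double bond: this step and the other members of its class, steps that start from one molecule, taken from two public data sets and computed anew, share this pattern of bonds. The class takes in which changing bonds share an atom and leaves out all else in a structure; in size the members go up to 10 non-hydrogen atoms.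

Where does the amino nitrogen go? It starts on C9, and the carbon it ends on is C3, the carbonyl carbon next to C9 in the ring: N1-C9 breaks and C3-N1 forms.

Which ring bond is lost? C3-C4 breaks, so the ring of three atoms opens and the carbonyl carbon parts from the carbon that carries the methyl group.

What is new in `C/[C:4](=[CH:9]\[C:3]([NH2:1])=O)NO`? The molecule is now an open chain. C4-C9 rises to a double bond, with C4 bearing the methyl and hydroxyamino groups and C9 bearing one hydrogen and C3. C3 now bears both the carbonyl oxygen and N1, which makes it the carbon of an amide group at the end of the chain.

Counted from the minimum at the reactant end of the path: electronic energies, gas phase, geometries from B3LYP-D3(BJ)/def2-SVP throughout.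

This step's barrier is 47.9 kcal/mol at B3LYP-D3(BJ)/def2-SVP and 52.2 kcal/mol at ωB97M-V/def2-TZVP: it moves by +4.3 kcal/mol. Eight of ten of the 419 steps of its class computed alike show a move between +0.7 kcal/mol and +7.7 kcal/mol, with a median of +3.8 kcal/mol: this step lies inside that span.

The class's median move, +3.8 kcal/mol, is smaller than the allowance, so it is the allowance that counts; for a next step computed alike expect the barrier at ωB97M-V/def2-TZVP within 3.9 kcal/mol of its barrier at B3LYP-D3(BJ)/def2-SVP plus the class's median: eight of ten or more of the counted steps lay inside. If nothing is added, this step's barrier at B3LYP-D3(BJ)/def2-SVP is 4.3 kcal/mol off the one at ωB97M-V/def2-TZVP; the sum with the median, 51.7 kcal/mol, is 0.5 kcal/mol off, within the allowance. The 419 steps counted include this step.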